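Picture what the forecaster had on the desk: the two structures, the bonds that change, the level and the medium. It had no number from the calculation, so you should start where it started, with this drawing: `C[c:4]1[n:1][n:6][cH:10][n:11][n:3]1.O=[N+]([O-])/[CH:9]=[CH:5]/C1CC1>>C[C@:4]12[N:1]=[N:6][C@H:10]([N:11]=[N:3]1)[C@H:9]([N+](=O)[O-])[C@H:5]2C1CC1`.

As drawn, from left to right, this step is a Diels-Alder reaction of an azine with an alkene.

Partner A is `C[c:4]1[n:1][n:6][cH:10][n:11][n:3]1`, which bears N1, N3, C4, N6, C10 and N11, and partner B is `O=[N+]([O-])/[CH:9]=[CH:5]/C1CC1`, which bears C5 and C9.

Let us read the drawing together. Partner A is a six-membered ring of four nitrogen atoms and two carbon atoms. Go round it and you meet C4, N1, N6, C10, N11 and N3, and then C4 again. C4 carries the methyl group and C10 carries a hydrogen. In partner B, C9 carries the nitro group and C5 carries the cyclopropyl group.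

What has to happen? C4-C5 forms and C10-C9 forms, so two new bonds tie the partners together across the ring. C5-C9 drops to a single bond, and N1-N6 and N3-N11 each rise to a double bond.

Now put yourself in the forecaster's place. How high should the barrier be? The forecaster reasoned that the nitro group would lower the orbitals of partner B and weaken its interaction with partner A. It expected the cyclopropyl group on C5 to help a little, and it judged that help too small to make the reaction fast. It thought the entropy cost of joining two molecules would add to the free energy barrier. The forecaster concluded that the barrier would stand above that of an ordinary cycloaddition of this ring.

Which new bond should be the shorter at the transition state? The forecaster mistook C9 for the electrophilic end of partner B, which in this nitroalkene is C5, the carbon β to the nitro group. From that premise it reasoned that C9 would bond most readily to C10, which it judged more open and slightly more nucleophilic than the methyl-bearing C4. C4-C5 should stay the longer, since it would join two more substituted centres. And where should the transition state sit on the path? The forecaster pictured both bonds still some way from their final lengths and concluded that the transition state would be central.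

To the calculation, then. What follows is free energy (low modes after Grimme, 1 M) at ωB97X-D/def2-TZVP on geometries from B3LYP-D3(BJ)/def2-SVP in the gas phase wherever nothing else is named, with each barrier counted from the separated molecules.

How high is the climb? The calculation arrives at a barrier in free energy (low modes after Grimme, 1 M) above the separated molecules at ωB97X-D/def2-TZVP//B3LYP-D3(BJ)/def2-SVP in the gas phase that comes to 36.5 kcal/mol. The blind forecast of 26.0 kcal/mol for the barrier in free energy (low modes after Grimme, 1 M) above the separated molecules at ωB97X-D/def2-TZVP//B3LYP-D3(BJ)/def2-SVP in the gas phase lies 10.5 kcal/mol under the calculated value.

What do you find at the top of that climb? The saddle point has a single imaginary frequency of 512i cm-1. Of the stretching of the two forming bonds in the imaginary mode, C10-C9 makes up 67%.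

Look now at the carbon that bears the nitro group and its new neighbour. The product has a C10-C9 distance of 1.54 Å at the product end of the path, and the optimised saddle point has a C10-C9 distance of 2.04 Å at the transition state. The forecast of 2.15 Å for C10-C9 is 0.11 Å longer than the calculated value and counts as a hit.

Turn to the other side of the ring. In the product you read a C4-C5 distance of 1.57 Å at the product end of the path, and the saddle point has a C4-C5 distance of 2.23 Å at the transition state. The forecast of 2.45 Å for C4-C5 is 0.22 Å longer than the calculated value.

For the bonds as a whole you need one more convention: the bond orders are of Wiberg's kind, in the IAO basis and the charges are IAO charges, at B3LYP-D3(BJ)/def2-SVP.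

How far have the two new bonds come? The saddle point carries a C10-C9 bond order of 0.42 at the transition state and a C4-C5 bond order of 0.33. In terms of progress, C10-C9 stands at 45% of its change in bond order, and C4-C5 stands at 36% of its change in bond order.

What about the bonds already there? The double bond of partner B shows a C5-C9 bond order of 1.40. The two nitrogen pairs of the ring show an N1-N6 bond order of 1.61 and an N3-N11 bond order of 1.62. At C4 the ring has a C4-N3 bond order of 1.23 and a C4-N1 bond order of 1.21. At C10 it has an N11-C10 bond order of 1.20 and an N6-C10 bond order of 1.21.

Which way has charge moved? Partner B has given up 0.07 e of charge at the transition state, and partner A has taken up 0.07 e of charge at the transition state. And the frontier orbitals of the separate partners? The gap from the HOMO of partner B to the LUMO of partner A at B3LYP-D3(BJ)/def2-SVP, 4.6 eV, is larger than the gap from the HOMO of partner A to the LUMO of partner B at B3LYP-D3(BJ)/def2-SVP, 4.2 eV.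

Now for the path itself. Along the path the bonds change in one stage, and on average the two forming bonds stand at 40% of their change in bond order at the transition state.

The blind forecast that the transition state would be central holds: the transition state is central.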